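You have the step in front of you: `CC(C)/[CH:1]=[S+:2]/[O-:3].CN(C)C(=O)[C:6]#[CH:9]>>CC(C)[C@H:1]1[S:2][O:3][C:6](C(=O)N(C)C)=[CH:9]1`. What sits at the reacting atoms? On C1 you see an isopropyl group and one hydrogen, on C6 a dimethylamide group joined through its carbonyl carbon, and on C9 one hydrogen alone.

The step drawn here, read from left to right, is a 1,3-dipolar cycloaddition of a sulfine (a thiocarbonyl oxide) to an alkyne. This sulfine has two forms, and this step starts from the one with the larger group on carbon across from the oxygen; its barrier and reaction energy count from that form alone.

What is the sulfine, as you read it? A chain of three atoms, C1, S2 and O3, with a double bond between C1 and S2, a positive charge drawn on S2 and a negative charge on O3. And its partner? A terminal alkyne, with a triple bond between C6 and C9. Which bonds are new? Two form: C1-C9 joins the sulfine carbon to the alkyne carbon that bears hydrogen, and O3-C6 joins the oxygen to the alkyne carbon that carries the amide. C1-S2 drops to a single bond, and C9-C6 drops to a double bond. What do you get? A five-membered ring of C1, S2, O3, C6 and C9, with no formal charges drawn and with C1 as a stereocentre.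

Every structure stays as optimised in the gas phase; a solvent model changes the energy alone; one level serves throughout, B3LYP-D3(BJ)/def2-SVP, and the energies are electronic; the zero of every barrier is the separated molecules. For this step a barrier of 7.3 kcal/mol in the gas phase stands beside one of 8.6 kcal/mol in a conductor-like polarizable continuum model of toluene; the shift with the change of medium is +1.3 kcal/mol. Across the 695 steps counted in this class, the shifts centre on a median of +1.7 kcal/mol, with eight of ten inside +0.9 kcal/mol to +2.3 kcal/mol; this step, itself counted, lies within that span. Should a further step of the class come up, add 1.7 kcal/mol to the value in the gas phase, and the result estimates that step's barrier in the conductor-like model of toluene; that estimate has a margin of 0.8 kcal/mol (so far does the span reach from its median); the margin is as wide as the shift scatters in the class and says nothing of a model's accuracy. Worked through for this step, 7.3 kcal/mol plus 1.7 kcal/mol equals 9.0 kcal/mol, beside 8.6 kcal/mol computed in the conductor-like model of toluene; the two lie 0.4 kcal/mol apart, inside the margin; had nothing been added, 1.3 kcal/mol would lie between the two. A basis as small as def2-SVP describes oxidised sulfur poorly. This step's gas-phase barrier is better taken from ωB97M-V/def2-TZVP, which on the same geometries gives 18.3 kcal/mol.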